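`C[Si:9](C)(C)[CH2:1][C:5](C1CC1)=[O:4]`

In both ketones a trimethylsilyl group sits on the methylene carbon C1, and C1 is bonded to the carbonyl carbon C5, which carries O4. The cyclopropyl member is `C[Si:9](C)(C)[CH2:1][C:5](=[O:4])C1CC1` and the methoxycarbonyl member is `COC(=O)[C:5](=[O:4])[CH2:1][Si:9](C)(C)C`; they differ in one group, the one on C5. In the step, Si9-O4 forms and Si9-C1 breaks, while C1-C5 rises to a double bond and C5-O4 drops to a single bond. The varied group stands on the atom between C1 and O4, and it is bonded directly to neither end of the moving silicon.

The forecaster reasoned that the group on C5 would decide the barrier. It reasoned that this group would set how willing the carbonyl was to take up electron density. The forecaster expected the cyclopropyl group to act as a donor, and it reasoned that the ring would raise the energy of any state with charge on the C1-C5-O4 unit. The forecaster expected the methoxycarbonyl group to act as a strong acceptor and mistakenly reasoned that it would spread the partial negative charge appearing on C1 as Si9-C1 lengthened, though conjugation can carry such a charge onto O4 and not into a group on C5. It judged that the acceptor would make O4 a somewhat poorer partner for silicon, but that this effect would be small beside the supposed help to the breaking bond. The forecaster concluded that the methoxycarbonyl member would have the lower barrier and that the gap would be a clear one.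

Energies are given in electronic energy at ωB97M-V/def2-TZVP//B3LYP-D3(BJ)/def2-SVP in the gas phase, unless something else is named, and a barrier is counted from the reactant at its lowest located minimum. The blind forecast that the methoxycarbonyl member would have the lower barrier does not hold: the barrier in electronic energy above the reactant at its lowest located minimum at ωB97M-V/def2-TZVP//B3LYP-D3(BJ)/def2-SVP in the gas phase for the methoxycarbonyl member, 33.9 kcal/mol, is higher than that for the cyclopropyl member, 30.6 kcal/mol. On the size of the gap, the blind forecast of 5.0 kcal/mol for the gap by which the methoxycarbonyl member would lie below the other, both barriers taken in electronic energy above the reactant at its lowest located minimum at ωB97M-V/def2-TZVP//B3LYP-D3(BJ)/def2-SVP in the gas phase, came out 8.3 kcal/mol too large. Stated from one member to the other, the barrier in electronic energy above the reactant at its lowest located minimum at ωB97M-V/def2-TZVP//B3LYP-D3(BJ)/def2-SVP in the gas phase of the methoxycarbonyl member lies 3.3 kcal/mol above that of the cyclopropyl member.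

With both barriers in hand, the two transition states come next. Bond orders are Wiberg bond orders in the IAO basis, at B3LYP-D3(BJ)/def2-SVP. The oxygen O4 is bonded to C5, and the bond to ask about next is the new one that it makes to silicon. Si9-O4 stands at 53% of its change in bond order at the transition state of the cyclopropyl member, and Si9-O4 stands at 48% of its change in bond order at the transition state of the methoxycarbonyl member. At the other contact of the silicon, at the transition state of the cyclopropyl member, Si9-C1 and Si9-O4 are about equally far along. Across the pair, the two members are about the same in the mean share of their change in bond order that the two forming and breaking bonds have made and the share of its change in bond order that Si9-C1 has made, all at the transition state. For the evenness with which the bonds change, the synchronicity at the transition state of the methoxycarbonyl member, 0.91, is smaller than that at the transition state of the cyclopropyl member, 0.98. As for the place of the saddle point on the path, the transition state is central in both members.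

The step ends at `[CH2:1]=[C:5]([O:4][Si:9](C)(C)C)C1CC1` and `[CH2:1]=[C:5]([O:4][Si:9](C)(C)C)C(=O)OC`, each with silicon on O4 and a methylene end on C5. In the calculation, the reaction energy in electronic energy between the separate, relaxed molecules of the two sides at ωB97M-V/def2-TZVP//B3LYP-D3(BJ)/def2-SVP in the gas phase for the methoxycarbonyl member, -13.9 kcal/mol, is lower than that for the cyclopropyl member, -7.4 kcal/mol. Taken at the level that supplied the geometries, the barrier in electronic energy above the reactant at its lowest located minimum at B3LYP-D3(BJ)/def2-SVP in the gas phase for the cyclopropyl member, 34.1 kcal/mol, is lower than that for the methoxycarbonyl member, 37.3 kcal/mol.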